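A: The forecaster could see the drawn structures and the list of bonds that change. Of the calculation it could see nothing: not a length, a bond order, a charge or an energy.
B: Which structures were these?
A: The reactant is `[H]/N=[CH:4]/[NH:3][CH:5]=O`, and the products are `O=[CH2:5]` and `N=[C:4]=[NH:3]`.
B: What can anyone read off those drawings?
A: In the reactant H4 sits on C4, and N3 joins C4 to the formyl carbon C5. In the products the former H4 sits on C5. C4-H4 breaks, C5-H4 forms and N3-C5 breaks. C4-N3 rises to a double bond. The reacting atoms C4, N3, C5 and H4 form a ring of four atoms at the transition state.
B: How did the forecaster argue toward a barrier?
A: The forecaster reasoned that H4 would have to bridge the two carbons with poor overlap to both. It thought that the bond of H4 to its carbon would be strong and not acidic. The forecaster argued that amide conjugation would stabilise the bond from N3 to the formyl carbon. It expected both features to raise the barrier.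
B: And the two distances to H4?
A: The forecaster reasoned that the four-membered geometry would keep both partial bonds to H4 long. It expected the forming one to be the shorter of the two.
B: What about the look of the transition state?
A: The forecaster pictured the formyl fragment as an acyl unit that would accept the hydrogen while its own bond to N3 was stretched. The forecaster judged the transition state to be late by the hydrogen transfer and by the extent of cleavage.
B: That is the part of the forecast that can be checked. The data set of Grambow, Pattanaik and Green reports no path followed down from this saddle point; it checked that the motion of the imaginary mode fits the bonds that change. The saddle point and the energies at B97-D3/def2-mSVP are the set's: electronic energies in the gas phase, each side as the set optimised it, the molecules of a side together as one complex. Ours, at B3LYP-D3(BJ)/def2-SVP on the set's geometries, are the bond orders (Wiberg, IAO basis), the IAO charges and any energy named at that level. How long is the new bond to H4 at the saddle point?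
A: The optimised structure has C5-H4 at 1.33 Å at the transition state. The forecast of 1.40 Å for C5-H4 was 0.07 Å too long, which counts as a hit. Beside it stands C5-H4 at 1.11 Å in the products' complex.
B: And the bond that H4 gives up?
A: It appears as C4-H4 at 1.10 Å in the reactant and as C4-H4 at 1.57 Å at the transition state. On that stretched distance: the forecast of 1.48 Å for C4-H4 was 0.09 Å too short, which counts as a hit.
B: How do the two contacts of H4 compare in the one picture?
A: C5-H4 at the transition state, 1.33 Å, is shorter than C4-H4, 1.57 Å.
B: What of the bond between N3 and the formyl carbon?
A: The geometries show N3-C5 at 1.38 Å in the reactant and N3-C5 at 1.73 Å at the transition state. Its neighbour in the ring has a C4-N3 bond order of 1.50.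
B: Does H4 carry charge as it sits between the carbons?
A: The charges come out as 0.11 e on H4 in the reactant and 0.02 e on H4 at the transition state.
B: How far has each bond come, by bond order?
A: Bond by bond: C5-H4 has made 59% of its change in bond order, C4-H4 has made 68% of its change in bond order, and N3-C5 has made 50% of its change in bond order. Over all of them, the three forming and breaking bonds have made 59% of their change in bond order on average.
B: Where does that place the saddle point between the two sides?
A: On its position, the blind forecast that the transition state would be late does not hold: this is a central transition state.
B: Now the energies. What does the step cost between the two sides?
A: For the step as drawn the calculation finds a 32.7 kcal/mol reaction energy.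
B: And the way back?
A: The back reaction has a reverse barrier above the products' complex that comes to 41.5 kcal/mol.
B: How high is the forward climb?
A: The forward climb is a barrier of 74.2 kcal/mol above the reactant. As to its height, the blind forecast of 83.0 kcal/mol for the barrier was 8.8 kcal/mol too high.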